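`COC(=O)[C:4]1=[CH:7][C@@H:6]2[C@H](C)[C@@H](Br)[C@H:9]1[O:1][C:8]2=O`

C4 carries the methyl ester group and is drawn double to C7. C6 is joined to the ring carbon bearing the methyl group, and C9 to the ring carbon bearing the bromine. A bridge runs from C9 through O1 to the carbonyl carbon C8 and back to C6.

The step as drawn is `COC(=O)[C:4]1=[CH:7][C@@H:6]2[C@H](C)[C@@H](Br)[C@H:9]1[O:1][C:8]2=O>>COC(=O)[C:4]1=[CH:9][C@H](Br)[C@@H](C)[CH:6]=[CH:7]1.O=[C:8]=[O:1]`.

As drawn, from left to right, this step is a retro-Diels-Alder loss of carbon dioxide from the bicyclic adduct of a 2-pyrone and an alkene.

Which bonds have to change? Two bonds break, C6-C8 and C9-O1. C6-C7, C4-C9 and O1-C8 each rise to a double bond, and C7-C4 drops to a single bond. Carbon dioxide leaves, made of C8, O1 and the carbonyl oxygen on C8.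

What might one look for from the structures alone? The forecaster reasoned that no intermediate would form, so the path should run through a single transition state. The forecaster reasoned that the carbon-oxygen bond C9-O1 would be weaker than C6-C8. It also expected a partial positive charge on C9 to be stabilized by the adjacent alkene bearing the ester group. So C9-O1 was expected to run ahead of C6-C8. The forecaster expected a moderately downhill reaction. The transition state should then lie roughly midway along the path, with both bonds stretched. The forecaster also guessed a height for the barrier.

Now the path. What follows is electronic energy at B3LYP-D3(BJ)/def2-SVP in the gas phase wherever nothing else is named, with each barrier counted from the minimum at the reactant end of the path. Charges are IAO charges and bond orders are Wiberg bond orders in the IAO basis.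

Where do C6-C8 and C9-O1 stand at the opening of the stretch? 3% into the stretch of the path in which the bonds change, the electronic energy at B3LYP-D3(BJ)/def2-SVP in the gas phase stands at 9.0 kcal/mol above the minimum at the reactant end of the path; C6-C8 is 1.55 Å long (bond order 0.90), C9-O1 is 1.60 Å long (0.83).

Where does the transition state lie? The transition state lies at 51% of the stretch of the path in which the bonds change.

And what do C6-C8 and C9-O1 look like at that point? 51% into the stretch of the path in which the bonds change, the electronic energy at B3LYP-D3(BJ)/def2-SVP in the gas phase stands at 33.7 kcal/mol above the minimum at the reactant end of the path; C6-C8 is 1.85 Å long (bond order 0.52), C9-O1 is 2.10 Å long (0.30). The blind forecast that the transition state would be central holds: judged by how far the bond changes have come at the transition state, 55% on average (under 40% early, over 60% late), the transition state is central; the per cent of the stretch says where it lies on the way, which is another measure.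

How do the two breaking bonds compare? At the transition state, C9-O1 is further along than C6-C8. C9-O1 is half changed at 40% of the stretch of the path in which the bonds change, and C6-C8 is half changed at 55% of that stretch. On the sequence, the blind forecast that C9-O1 would change before C6-C8 along the path has the numbers leaning its way: they put C9-O1 ahead, though not by enough on every measure for a firm call. As for the shape of the path, the forecast that the path would run in one stage holds: along the path the bonds change in one stage.

How high is the climb? The calculation gives a 40.1 kcal/mol barrier in electronic energy above the minimum at the reactant end of the path at ωB97M-V/def2-TZVP//B3LYP-D3(BJ)/def2-SVP in the gas phase. The path itself has a 33.7 kcal/mol barrier in electronic energy above the minimum at the reactant end of the path at B3LYP-D3(BJ)/def2-SVP in the gas phase. The blind forecast of 33.0 kcal/mol for the barrier in electronic energy above the minimum at the reactant end of the path at B3LYP-D3(BJ)/def2-SVP in the gas phase came out 0.7 kcal/mol too low, which counts as a hit.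

What remains of C6-C8 and C9-O1 at the close of the stretch? 100% into the stretch of the path in which the bonds change, the electronic energy at B3LYP-D3(BJ)/def2-SVP in the gas phase stands at 12.2 kcal/mol above the minimum at the reactant end of the path; C6-C8 is 2.42 Å long (bond order 0.07), C9-O1 is 2.42 Å long (0.03).

The point at 100% of that stretch is not the path's end: its energy stands 24.5 kcal/mol above the minimum at the product end of the path. The step has a reaction energy in electronic energy between the minima at the two ends of the path at B3LYP-D3(BJ)/def2-SVP in the gas phase that comes to -12.3 kcal/mol.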